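As drawn, each partner offers two distinct reacting ends. In the ylide `C/[N+:5]([CH2-:6])=[CH:7]\c1ccc(F)cc1`, N5 carries a methyl group and stands between two carbons. It is doubly bonded to C7, which bears one hydrogen and the fluorophenyl ring, and singly bonded to C6, a bare methylene end. The formal charges sit on N5, drawn positive, and on C6, drawn negative. In the alkyne `Br[C:8]#[CH:2]`, C8 carries the bromine and C2 carries a hydrogen. The fluorine lies out on the aryl ring, away from the reacting atoms, and the methyl group stays on N5 throughout.

Each ylide end must bond to one alkyne carbon, and that can be done in two ways. One of the two pairings, with labels on the reacting atoms, is written `C/[N+:5]([CH2-:6])=[CH:7]\c1ccc(F)cc1.Br[C:8]#[CH:2]>>C[N:5]1[CH2:6][C:8](Br)=[CH:2][C@@H:7]1c1ccc(F)cc1`. This path, named substituted carbon at unsubstituted carbon, forms C7-C2 and C6-C8 and leads to `C[N:5]1[CH2:6][C:8](Br)=[CH:2][C@@H:7]1c1ccc(F)cc1`. Here the bromine-bearing C8 is bonded to the methylene C6, and the aryl-bearing C7 is bonded to C2. The rival path, named substituted carbon at substituted carbon, forms C7-C8 and C6-C2 and leads to `C[N:5]1[CH2:6][CH:2]=[C:8](Br)[C@H:7]1c1ccc(F)cc1`. Here the bromine-bearing C8 is bonded directly to the aryl-bearing C7. Two bonds form on either path, and a five-membered ring closes that holds N5, C6, C7, C2 and C8. In both products C7-N5 drops to a single bond, and the triple bond between C2 and C8 is left as a ring double bond.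

From these structures, the forecaster reasoned that the bromine on C8 and the aryl group on C7 would have to approach each other on the path that joins those two carbons. It reasoned that the other path would set the bromine beside the small methylene C6 and would leave the aryl group facing a hydrogen on C2. The forecaster argued that C6 should be the more nucleophilic ylide end. It thought that C8 should be the more electrophilic alkyne carbon, since the bromine would polarise the triple bond. The forecaster judged that pairing C6 with C8 would be the better electronic match. The forecaster expected that the substituted carbon at unsubstituted carbon path would have the lower barrier.

Unless something else is named, an energy here is an electronic energy at ωB97M-V/def2-TZVP on geometries from B3LYP-D3(BJ)/def2-SVP in the gas phase, and a barrier is counted from the separated molecules. The blind forecast that the substituted carbon at unsubstituted carbon path would have the lower barrier does not hold: the barrier in electronic energy above the separated molecules at ωB97M-V/def2-TZVP//B3LYP-D3(BJ)/def2-SVP in the gas phase on the substituted carbon at unsubstituted carbon path, -2.2 kcal/mol, and that on the substituted carbon at substituted carbon path, -2.5 kcal/mol, are about the same.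

What do the two saddle points look like? On both paths the reacting atoms form a ring of five atoms at the transition state. By bond order is meant the Wiberg bond order in the IAO basis, at B3LYP-D3(BJ)/def2-SVP.

Take the path that joins C6 to C8 and C7 to C2. At its saddle point, C6-C8 at the transition state of the substituted carbon at unsubstituted carbon path, 2.56 Å, is shorter than C7-C2, 2.64 Å. In terms of bond order, C6-C8 stands at 15% of its change in bond order at the transition state of the substituted carbon at unsubstituted carbon path, and C7-C2 stands at 13% of its change in bond order. Set side by side, C6-C8 and C7-C2 are about equally far along at the transition state of the substituted carbon at unsubstituted carbon path.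

The rival path joins C6 to C2 and C7 to C8. Its optimised saddle point has the following two distances: C7-C8 at the transition state of the substituted carbon at substituted carbon path, 2.64 Å, is longer than C6-C2, 2.60 Å. Turning to bond order, C6-C2 stands at 14% of its change in bond order at the transition state of the substituted carbon at substituted carbon path, and C7-C8 stands at 13% of its change in bond order. For this pair of forming bonds, at the transition state of the substituted carbon at substituted carbon path, C6-C2 and C7-C8 are about equally far along.

Now the heights of the two saddle points can be placed together: the barrier in electronic energy above the separated molecules at ωB97M-V/def2-TZVP//B3LYP-D3(BJ)/def2-SVP in the gas phase of the substituted carbon at substituted carbon path and that of the substituted carbon at unsubstituted carbon path lie 0.3 kcal/mol apart, which counts as about the same. The substituted carbon at substituted carbon path and the substituted carbon at unsubstituted carbon path lie too close to name a winner. As for where these saddle points stand along the reaction, the transition state is early in both paths. On the side of the two ring products, the reaction energy in electronic energy between the separate, relaxed molecules of the two sides at ωB97M-V/def2-TZVP//B3LYP-D3(BJ)/def2-SVP in the gas phase on the substituted carbon at unsubstituted carbon path, -96.7 kcal/mol, and that on the substituted carbon at substituted carbon path, -97.1 kcal/mol, are about the same. A second pair of barriers completes the comparison: the barrier in electronic energy above the separated molecules at B3LYP-D3(BJ)/def2-SVP in the gas phase on the substituted carbon at unsubstituted carbon path, -3.7 kcal/mol, and that on the substituted carbon at substituted carbon path, -4.2 kcal/mol, are about the same.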